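`CO[C:3]1=[C:4](c2ccncc2)[C@H:6]2CC[C@@H:8]1[C:1]2=[O:9]`

Student: One saddle point, and I keep seeing several numbers quoted for its barrier: which of them is the barrier?

Tutor: Start with the structures. The carbonyl carbon C1 is bonded to C6 and C8. C6 stands next to C4, which bears the pyridine ring, and C8 stands next to C3, which bears the methoxy group. Here is the step as drawn: `CO[C:3]1=[C:4](c2ccncc2)[C@H:6]2CC[C@@H:8]1[C:1]2=[O:9]>>CO[C:3]1=[CH:8]CC[CH:6]=[C:4]1c1ccncc1.[C-:1]#[O+:9]`

Both C6-C1 and C8-C1 break. C4-C3 drops to a single bond, C6-C4 and C3-C8 rise to double bonds, and C1-O9 rises to a triple bond. As drawn, from left to right, this step is a cheletropic loss of carbon monoxide from a cyclic ketone to a diene.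

How high does the saddle point stand above the reactant? How does that figure move from one kind of energy to the next, and from where is it counted?

We need a convention for the answer: energies are given in electronic energy at ωB97M-V/def2-TZVP//B3LYP-D3(BJ)/def2-SVP in the gas phase and a barrier is counted from the reactant at its lowest located minimum, unless something else is named. Our reference figure for this step is a 39.7 kcal/mol barrier at ωB97M-V/def2-TZVP//B3LYP-D3(BJ)/def2-SVP in the gas phase, in electronic energy, above the reactant at its lowest located minimum.

Now take the kinds of energy one at a time. Next comes a 37.0 kcal/mol barrier at ωB97M-V/def2-TZVP//B3LYP-D3(BJ)/def2-SVP in the gas phase, in electronic energy with zero-point energy, above the reactant at its lowest located minimum. As a shift, at B3LYP-D3(BJ)/def2-SVP in the gas phase, electronic energy with zero-point energy in place of electronic energy lowers the barrier, counted from the reactant at its lowest located minimum, by 2.7 kcal/mol. The following rung is a 37.4 kcal/mol barrier at ωB97M-V/def2-TZVP//B3LYP-D3(BJ)/def2-SVP in the gas phase, in enthalpy, above the reactant at its lowest located minimum. Seen the same way, at B3LYP-D3(BJ)/def2-SVP in the gas phase, enthalpy in place of electronic energy lowers the barrier, counted from the reactant at its lowest located minimum, by 2.3 kcal/mol. The free-energy rungs begin with a 36.6 kcal/mol barrier at ωB97M-V/def2-TZVP//B3LYP-D3(BJ)/def2-SVP in the gas phase, in free energy (harmonic, 1 atm), above the reactant at its lowest located minimum. The treatment of the low modes brings us to a 36.7 kcal/mol barrier at ωB97M-V/def2-TZVP//B3LYP-D3(BJ)/def2-SVP in the gas phase, in free energy (low modes after Grimme, 1 atm), above the reactant at its lowest located minimum.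

A standard state is the agreed pressure or concentration to which a free energy refers each dissolved species. Switching the reference, we reach a 36.6 kcal/mol barrier at ωB97M-V/def2-TZVP//B3LYP-D3(BJ)/def2-SVP in the gas phase, in free energy (harmonic, 1 M), above the reactant at its lowest located minimum. Keeping that reference, we reach a 36.7 kcal/mol barrier at ωB97M-V/def2-TZVP//B3LYP-D3(BJ)/def2-SVP in the gas phase, in free energy (low modes after Grimme, 1 M), above the reactant at its lowest located minimum.

Then there is the zero of the count. This step starts from one molecule, so there are two partners nowhere in the drawing. The path itself begins at a minimum of its own, and the count from there gives a 39.7 kcal/mol barrier at ωB97M-V/def2-TZVP//B3LYP-D3(BJ)/def2-SVP in the gas phase, in electronic energy, above the minimum at the reactant end of the path.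

Now to where the step leads. The geometry level finds an 8.4 kcal/mol reaction energy at B3LYP-D3(BJ)/def2-SVP in the gas phase, in electronic energy, between the minima at the two ends of the path. The step ends with a 5.2 kcal/mol reaction energy at ωB97M-V/def2-TZVP//B3LYP-D3(BJ)/def2-SVP in the gas phase, in electronic energy, between the minima at the two ends of the path.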